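`[OH:6][CH2:4][CH2:2][CH3:1].NO[N:5]=[CH2:9]`

What has to happen to the bonds? Two bonds form: H1-C9 and H6-N5. Three bonds break: C1-H1, C4-C2 and O6-H6. Alongside these, C2-C1 rises to a double bond, C4-O6 rises to a double bond, and C9-N5 drops to a single bond. The whole change is written `[OH:6][CH2:4][CH2:2][CH3:1].NO[N:5]=[CH2:9]>>[O:6]=[CH2:4].[CH2:1]=[CH2:2].NO[NH:5][CH3:9]`.

Read off the structures, the alcohol `CCCO` hands over two hydrogen atoms, one from its hydroxyl group and one from its methyl end, and comes apart into `C=O` and `C=C`. The other molecule, `C=NON`, takes up both hydrogens and becomes `CNON`. At the saddle point the reacting atoms form a ring of eight atoms.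

A sceptic wants to know what any energy refers to. By convention, energies are given in electronic energy at B3LYP-D3(BJ)/def2-SVP in the gas phase, unless something else is named, and a barrier is counted from the separated molecules. The saddle point and the minima on both sides were optimised at B3LYP-D3(BJ)/def2-SVP; the other levels are single points on those geometries.

What remains open? How does the barrier respond when the dispersion term is taken away? How does it respond when the level is changed to ωB97M-V/def2-TZVP? And how high is the barrier in each case?

The shifts come before the heights. On the dispersion question, at B3LYP-D3(BJ)/def2-SVP, in electronic energy, the D3(BJ) dispersion term lowers the barrier, counted from the separated molecules, by 6.5 kcal/mol. On the change of level, going from B3LYP-D3(BJ)/def2-SVP to ωB97M-V/def2-TZVP//B3LYP-D3(BJ)/def2-SVP, in electronic energy in the gas phase, raises the barrier, counted from the separated molecules, by 16.2 kcal/mol.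

Now the heights themselves, starting with the geometry's own level. There the step has a barrier of 65.6 kcal/mol in electronic energy above the separated molecules at B3LYP-D3(BJ)/def2-SVP in the gas phase. With the dispersion term left out, the same step shows a barrier of 72.1 kcal/mol in electronic energy above the separated molecules at B3LYP/def2-SVP//B3LYP-D3(BJ)/def2-SVP in the gas phase. The third level assigns it a barrier of 81.8 kcal/mol in electronic energy above the separated molecules at ωB97M-V/def2-TZVP//B3LYP-D3(BJ)/def2-SVP in the gas phase.

One question is left: what does the step cost or return between the two sides? In the same order of levels, the computed values begin with a reaction energy of 33.6 kcal/mol in electronic energy between the separate, relaxed molecules of the two sides at B3LYP-D3(BJ)/def2-SVP in the gas phase. Next stands a reaction energy of 31.0 kcal/mol in electronic energy between the separate, relaxed molecules of the two sides at B3LYP/def2-SVP//B3LYP-D3(BJ)/def2-SVP in the gas phase. The series closes with a reaction energy of 33.0 kcal/mol in electronic energy between the separate, relaxed molecules of the two sides at ωB97M-V/def2-TZVP//B3LYP-D3(BJ)/def2-SVP in the gas phase.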